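Read the drawing closely: `COB(OC)/[CH:1]=[CH:8]/[CH:7]=[CH2:5].FC[CH:2]=[O:3]>>COB(OC)[C@@H:1]1[CH:8]=[CH:7][CH2:5][C@@H:2](CF)[O:3]1`. C1 carries a boron atom with two methoxy groups, and C8 is its partner in the double bond C8-C1. C5 is the methylene end of the other double bond, C5-C7. In the second molecule C2 is the aldehyde carbon: it bears a fluoromethyl group and is double-bonded to O3. Two bonds must form, C5-C2 and C1-O3, so a ring of six atoms closes with O3 in it, the boron group on C1 and the fluoromethyl group on C2. C8-C1, C5-C7 and C2-O3 each drop to a single bond, and C7-C8 rises to a double bond. The step drawn here, read from left to right, is a hetero-Diels-Alder reaction of a diene with a heterodienophile. At the transition state the reacting atoms form a ring of six atoms, and the shape is exo.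

What has to be known before anyone quotes a barrier for this step? How high is the saddle point, in which kind of energy, and counted from where? Here the level is ωB97M-V/def2-TZVP//B3LYP-D3(BJ)/def2-SVP in the gas phase, energies are told in electronic energy and a barrier is measured from the separated molecules, save where something else is named. On that convention the calculation finds a barrier that comes to 22.7 kcal/mol above the separated molecules, in electronic energy at ωB97M-V/def2-TZVP//B3LYP-D3(BJ)/def2-SVP in the gas phase.

Is that the barrier, or one barrier among several? Each further kind of energy has to be asked in turn. The same saddle point carries a barrier that comes to 25.4 kcal/mol above the separated molecules, in electronic energy with zero-point energy at ωB97M-V/def2-TZVP//B3LYP-D3(BJ)/def2-SVP in the gas phase. Next comes a barrier that comes to 24.1 kcal/mol above the separated molecules, in enthalpy at ωB97M-V/def2-TZVP//B3LYP-D3(BJ)/def2-SVP in the gas phase. The free energy of activation is the difference in free energy between the saddle point and the starting molecules, the quantity that a rate constant depends on. For this step the calculation arrives at a barrier that comes to 39.5 kcal/mol above the separated molecules, in free energy (harmonic, 1 atm) at ωB97M-V/def2-TZVP//B3LYP-D3(BJ)/def2-SVP in the gas phase. And on the level that supplied the geometries? Going from electronic energy to free energy (harmonic, 1 atm) at B3LYP-D3(BJ)/def2-SVP in the gas phase raises the barrier, counted from the separated molecules, by 16.8 kcal/mol. Does the free energy hang on how the low modes are treated? The treatment after Grimme brings a barrier that comes to 39.7 kcal/mol above the separated molecules, in free energy (low modes after Grimme, 1 atm) at ωB97M-V/def2-TZVP//B3LYP-D3(BJ)/def2-SVP in the gas phase. And on the standard state? The harmonic route brings a barrier that comes to 37.6 kcal/mol above the separated molecules, in free energy (harmonic, 1 M) at ωB97M-V/def2-TZVP//B3LYP-D3(BJ)/def2-SVP in the gas phase. The low-mode route brings a barrier that comes to 37.8 kcal/mol above the separated molecules, in free energy (low modes after Grimme, 1 M) at ωB97M-V/def2-TZVP//B3LYP-D3(BJ)/def2-SVP in the gas phase.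

Now hold the structures still and ask what the method of the energy alone contributes. Level after level on the same structures (the saddle point and the minima on both sides, from B3LYP-D3(BJ)/def2-SVP), the barrier in electronic energy above the separated molecules in the gas phase reads 15.5 kcal/mol at B3LYP-D3(BJ)/def2-SVP, 15.0 kcal/mol at B3LYP-D3(BJ)/6-31G(d), 23.0 kcal/mol at M06-2X/def2-TZVP, 24.1 kcal/mol at ωB97X-D/def2-TZVP and 22.7 kcal/mol at ωB97M-V/def2-TZVP. How far does each stand from the level of the geometries? Set against B3LYP-D3(BJ)/def2-SVP, B3LYP-D3(BJ)/6-31G(d)//B3LYP-D3(BJ)/def2-SVP moves the barrier, counted from the separated molecules, by 0.5 kcal/mol: the two values count as about the same; both barriers are in electronic energy in the gas phase. Set against B3LYP-D3(BJ)/def2-SVP, M06-2X/def2-TZVP//B3LYP-D3(BJ)/def2-SVP raises the barrier, counted from the separated molecules, by 7.5 kcal/mol; both barriers are in electronic energy in the gas phase. Set against B3LYP-D3(BJ)/def2-SVP, ωB97X-D/def2-TZVP//B3LYP-D3(BJ)/def2-SVP raises the barrier, counted from the separated molecules, by 8.6 kcal/mol; both barriers are in electronic energy in the gas phase.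

Where does the step lead? The step ends on a reaction energy that comes to -23.4 kcal/mol between the minima at the two ends of the path, in electronic energy at ωB97M-V/def2-TZVP//B3LYP-D3(BJ)/def2-SVP in the gas phase. The path also carries a reaction energy that comes to -20.9 kcal/mol between the minima at the two ends of the path, in electronic energy at B3LYP-D3(BJ)/def2-SVP in the gas phase.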